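`C[N+:8](=[CH2:2])[N-:7]C(=O)C(F)(F)F.CN(C)[CH:1]=[CH2:3]`

The bonds to be made and broken involve C1, C2, C3, N7 and N8, and they can be read off the labelled reaction: `C[N+:8](=[CH2:2])[N-:7]C(=O)C(F)(F)F.CN(C)[CH:1]=[CH2:3]>>CN(C)[C@H:1]1[CH2:2][N:8](C)[N:7](C(=O)C(F)(F)F)[CH2:3]1`. As drawn, from left to right, this step is a 1,3-dipolar cycloaddition of an azomethine imine to an alkene. The azomethine imine `[CH2:2]=[N+:8](C)[N-:7]C(=O)C(F)(F)F` is an open chain of C2, N8 and N7. C2 is a methylene carbon, double-bonded to N8. N8 carries the formal plus charge and a methyl group. N7 carries the formal minus charge and an acyl group, a carbonyl that ends in a trifluoromethyl group. The alkene `[CH2:3]=[CH:1]N(C)C` has C1, which bears one hydrogen and a dimethylamino group, double-bonded to the methylene end C3. Two bonds form. C2-C1 forms between the methylene carbon of the azomethine imine and the alkene carbon with the dimethylamino group. N7-C3 forms between the negatively charged nitrogen and the methylene end of the alkene. C2-N8 drops to a single bond. C1-C3 drops to a single bond. Nothing breaks outright. The product `CN(C)[C@H:1]1[CH2:2][N:8](C)[N:7](C(=O)C(F)(F)F)[CH2:3]1` is a five-membered ring with no formal charges, and C1, C2, N8, N7 and C3 are its members. C1 is a stereocentre in the drawing, with the dimethylamino group and one hydrogen outside the ring. As its zero a barrier has the separated molecules; every barrier here is an electronic energy at B3LYP-D3(BJ)/def2-SVP; nothing was optimised in a solvent model: the gas-phase geometries are kept, and the energy in such a model is computed on them as they are. This step's barrier stands at 11.6 kcal/mol in the gas phase and at 16.1 kcal/mol in a conductor-like polarizable continuum model of acetonitrile: a change of +4.5 kcal/mol. In the class as counted, 338 steps, a median shift of +3.4 kcal/mol is found, and a span of +1.4 kcal/mol to +5.2 kcal/mol for eight of ten; this step belongs to those counted and lies within that span. Should a further step of the class come up, the barrier in the gas phase plus 3.4 kcal/mol serves as the estimate of the one in the conductor-like model of acetonitrile, plus or minus 2.0 kcal/mol, the farthest that the span runs from its median; the margin tells how well the one medium's barrier can stand in for the other's, nothing on the continuum model's accuracy; at 2.0 kcal/mol the margin is over half of the median's 3.4 kcal/mol: the rule says which way the barrier shifts rather than how far. Taking this step as the case, 11.6 kcal/mol plus 3.4 kcal/mol is 15.0 kcal/mol; the calculation in the conductor-like model of acetonitrile gives 16.1 kcal/mol; the two lie 1.1 kcal/mol apart, inside the margin; the barrier in the gas phase, left as it is, lies 4.5 kcal/mol from the value computed in the conductor-like model of acetonitrile.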